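`[CH:9]#[CH:8].COC(=O)c1ccc([S:4][OH:1])cc1`

What stays the same in both reactions is the alkyne `C#C` and the reacting end of its partner, where S4 carries O1 and O1 carries H1. One member is drawn as `[CH:9]#[CH:8].COC(=O)c1ccc([S:4][OH:1])cc1>>COC(=O)c1ccc([S@:4]([CH:8]=[CH2:9])=[O:1])cc1`, the other as `[CH:9]#[CH:8].COc1ccc([S:4][OH:1])cc1>>COc1ccc([S@:4]([CH:8]=[CH2:9])=[O:1])cc1`. In each, C9-H1 and C8-S4 form and O1-H1 breaks in the same step.

The one change is the group on S4: a 4-(methoxycarbonyl)phenyl ring in one member, a 4-methoxyphenyl ring in the other. S4 gains a bond, C8-S4. The varied group stands directly on this reacting atom, joined through a ring carbon, and the two rings differ at the position opposite that carbon. What does this change do to the barrier? What does it do at the saddle point, bond by bond? And where does each step end?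

Take the barrier. The setting, unless another is named: electronic energy, ωB97M-V/def2-TZVP//B3LYP-D3(BJ)/def2-SVP, the gas phase, with a barrier measured from the separated molecules. Across the pair, going from the 4-(methoxycarbonyl)phenyl member to the 4-methoxyphenyl member lowers the barrier in electronic energy above the separated molecules at ωB97M-V/def2-TZVP//B3LYP-D3(BJ)/def2-SVP in the gas phase by 1.1 kcal/mol, from 13.9 kcal/mol to 12.8 kcal/mol.

Now the saddle points, starting from the atom that carries the change. How long is C8-S4 there, how long is O1-H1, and how far have the bonds come overall? For the progress of the bonds, by bond order is meant the Wiberg bond order in the IAO basis, at B3LYP-D3(BJ)/def2-SVP. In the calculation, the two members are about the same in the C8-S4 distance, the O1-H1 distance, the mean share of their change in bond order that the three forming and breaking bonds have made and the synchronicity, all at the transition state.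

That leaves C9-H1, the bond that H1 makes to the alkyne carbon away from S4. What length does it have in each member? The optimised structures have a C9-H1 distance of 1.44 Å at the transition state of the 4-(methoxycarbonyl)phenyl member and a C9-H1 distance of 1.47 Å at the transition state of the 4-methoxyphenyl member.

H1 stands between O1 and C9 in both saddle points. How do its two bonds compare within each member? Computed bond orders answer for each in turn: at the transition state of the 4-(methoxycarbonyl)phenyl member, O1-H1 and C9-H1 are about equally far along, and O1-H1 and C9-H1 are about equally far along at the transition state of the 4-methoxyphenyl member.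

Where does each step end? The alkyne has become a vinyl group on sulfur, with O1 still on S4 and the former H1 now on C9: `C=C[S@](=O)c1ccc(C(=O)OC)cc1` in one member and `C=C[S@](=O)c1ccc(OC)cc1` in the other. For these two products, the reaction energy in electronic energy between the separate, relaxed molecules of the two sides at ωB97M-V/def2-TZVP//B3LYP-D3(BJ)/def2-SVP in the gas phase for the 4-(methoxycarbonyl)phenyl member, -29.8 kcal/mol, is higher than that for the 4-methoxyphenyl member, -31.8 kcal/mol.

And the barriers at the level used for the geometries? There, the barrier in electronic energy above the separated molecules at B3LYP-D3(BJ)/def2-SVP in the gas phase for the 4-(methoxycarbonyl)phenyl member, 8.6 kcal/mol, is higher than that for the 4-methoxyphenyl member, 7.3 kcal/mol.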